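Student: How does this open chain become a ring, and what does that cost?

Tutor: How much of the new carbon-carbon bond exists at the top of the climb? Let us read the drawing slowly: `CC(C)(C)O[C:4](=[CH2:2])[N-:1][N+:5]#[C:6]C>>CC(C)(C)O[C:4]1=[N:1][N:5]=[C:6](C)[CH2:2]1`. The step drawn here, read from left to right, is a 1,5-electrocyclisation of an N-vinyl nitrile imine. On the left, C2 is a methylene end, doubly bonded to C4. C4 also carries the tert-butoxy group and is joined to N1, which bears the formal negative charge. N1 is bonded to N5, which bears the formal positive charge and is triply bonded to C6, and C6 carries a methyl group. The product has a five-membered ring. One bond forms, C6-C2, and no bond breaks. C4-C2 is drawn double on the left and single on the right, N1-C4 single on the left and double on the right, and C6-N5 triple on the left and double on the right.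

That leaves three questions. How close are C2 and C6 at the transition state? How far have the drawn changes come there? Does the charge on either end of the new bond change on the way?

Take the distance. The optimised structure has C6-C2 measuring 2.48 Å at the transition state, to be read beside C6-C2 measuring 1.51 Å at the product end of the path. To speak of progress we need a scale: the bond orders are of Wiberg's kind, in the IAO basis and the charges are IAO charges, at B3LYP-D3(BJ)/def2-SVP. On that scale the new bond shows a C6-C2 bond order of 0.29 at the transition state, and C6-C2 has made 24% of its change in bond order. Around the chain, the same structure has an N1-C4 bond order of 1.25, a C6-N5 bond order of 2.09 and a C4-C2 bond order of 1.48. The link between the two nitrogens, drawn single on both sides, shows an N1-N5 bond order of 1.32.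

Now the two ends of the new bond. One end has a charge of 0.02 e on C6 at the reactant end of the path beside a charge of 0.07 e on C6 at the transition state. The other end has a charge of -0.43 e on C2 at the reactant end of the path beside a charge of -0.43 e on C2 at the transition state.

Where does all this place the saddle point? The transition state is early, and the path runs in one stage.

Now the cost. Unless something else is named, an energy here is an electronic energy at ωB97M-V/def2-TZVP on geometries from B3LYP-D3(BJ)/def2-SVP in the gas phase, and a barrier is counted from the minimum at the reactant end of the path. The calculation gives a barrier in electronic energy above the minimum at the reactant end of the path at ωB97M-V/def2-TZVP//B3LYP-D3(BJ)/def2-SVP in the gas phase that comes to 11.9 kcal/mol. And where does the step end? The path closes with a reaction energy in electronic energy between the minima at the two ends of the path at ωB97M-V/def2-TZVP//B3LYP-D3(BJ)/def2-SVP in the gas phase that comes to -56.3 kcal/mol.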